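`[N-:7]=[N+:3]=[O:8].CC(=O)c1ccc([C:5]#[CH:6])cc1`

How high is the barrier of this step, and how far does that number differ from one level of theory to another on a single set of optimised structures?

The bonds to be made are O8-C6 and N7-C5, in `[N-:7]=[N+:3]=[O:8].CC(=O)c1ccc([C:5]#[CH:6])cc1>>CC(=O)c1ccc(-[c:5]2[n:7][n:3][o:8][cH:6]2)cc1`. As drawn, from left to right, this step is a 1,3-dipolar cycloaddition of nitrous oxide to an alkyne. As drawn, no bond has to be broken outright. The left-hand molecule is a chain of three atoms, N7, N3 and O8, with a formal negative charge on N7 and a formal positive charge on N3. The alkyne holds C5 and C6: C6 bears the hydrogen, and C5 is joined to a benzene ring with an acetyl group at the para position. Both ends of the chain have to find a carbon, O8 at C6 and N7 at C5, and N3 stays bonded to each of them. The product contains a ring of five atoms, in the sequence C5, N7, N3, O8, C6. O8-N3 and N3-N7 are drawn double on the left and stand as ring bonds on the right, and C6-C5 is drawn triple on the left and also stands in that ring on the right.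

The saddle point, where the reacting atoms form a ring of five atoms, and the minima on both sides were optimised at B3LYP-D3(BJ)/def2-SVP. Two further levels are single points on those geometries. What does the climb to the saddle point cost, what does the whole step release, and how far do these numbers differ between levels?

The level is B3LYP-D3(BJ)/def2-SVP in the gas phase, the energies are given in electronic energy and a barrier is counted from the separated molecules, unless something else is named. The calculation gives a barrier that comes to 24.6 kcal/mol above the separated molecules, in electronic energy at B3LYP-D3(BJ)/def2-SVP in the gas phase. For the whole step, the answer is a -44.7 kcal/mol reaction energy between the separate, relaxed molecules of the two sides, in electronic energy at B3LYP-D3(BJ)/def2-SVP in the gas phase.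

Now the single points, beginning with ωB97M-V/def2-TZVP. Here the saddle point stands at a barrier that comes to 29.9 kcal/mol above the separated molecules, in electronic energy at ωB97M-V/def2-TZVP//B3LYP-D3(BJ)/def2-SVP in the gas phase. The step as a whole comes with a -45.1 kcal/mol reaction energy between the separate, relaxed molecules of the two sides, in electronic energy at ωB97M-V/def2-TZVP//B3LYP-D3(BJ)/def2-SVP in the gas phase. In electronic energy in the gas phase, the change from B3LYP-D3(BJ)/def2-SVP to ωB97M-V/def2-TZVP//B3LYP-D3(BJ)/def2-SVP raises the barrier, counted from the separated molecules, by 5.3 kcal/mol.

The remaining level is ωB97X-D/6-311+G(d,p), and the same two questions go to it. The saddle point now stands at a barrier that comes to 30.4 kcal/mol above the separated molecules, in electronic energy at ωB97X-D/6-311+G(d,p)//B3LYP-D3(BJ)/def2-SVP in the gas phase. For the whole step there is a -44.0 kcal/mol reaction energy between the separate, relaxed molecules of the two sides, in electronic energy at ωB97X-D/6-311+G(d,p)//B3LYP-D3(BJ)/def2-SVP in the gas phase. In electronic energy in the gas phase, the change from B3LYP-D3(BJ)/def2-SVP to ωB97X-D/6-311+G(d,p)//B3LYP-D3(BJ)/def2-SVP raises the barrier, counted from the separated molecules, by 5.8 kcal/mol.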